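A: Take the groups around the reacting atoms in `CC(C)[C:4]([C-:3](C#N)[N+:6](C1CC1)=[CH2:9])=[O:1]>>CC(C)[C:4]1=[C:3](C#N)[N:6](C2CC2)[CH2:9][O:1]1`. C3 carries a cyano group and is bonded to C4, which bears an isopropyl group and a double bond to O1. N6 carries a cyclopropyl group, and C9 is a plain methylene end on N6.

B: And the formal charges?

A: The reactant has a negative charge on C3 and a positive charge on N6. The product `CC(C)C1=C(C#N)N(C2CC2)CO1` is drawn with no formal charges, and it holds a five-membered ring.

B: Which bonds must change?

A: C9-O1 forms. C3-C4 rises to a double bond. N6-C9 and C4-O1 each drop to a single bond.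

A: The step drawn here, read from left to right, is a ring closure of an acyl azomethine ylide to a 4-oxazoline.

B: What is open, then? How high is the barrier, from where is it counted, and what does the number do from one level of theory to the next?

A: What follows is electronic energy at ωB97M-V/def2-TZVP on geometries from B3LYP-D3(BJ)/def2-SVP in the gas phase, with each barrier counted from the reactant at its lowest located minimum, wherever nothing else is named. The calculation gives a barrier of 8.8 kcal/mol in electronic energy above the reactant at its lowest located minimum at ωB97M-V/def2-TZVP//B3LYP-D3(BJ)/def2-SVP in the gas phase.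

B: The path has a minimum at its reactant end, a starting point of its own. What does a count from there give?

A: From that minimum, the climb comes out as a barrier of 6.7 kcal/mol in electronic energy above the minimum at the reactant end of the path at ωB97M-V/def2-TZVP//B3LYP-D3(BJ)/def2-SVP in the gas phase.

B: Now keep the structures and change the level. What comes out?

A: Level after level on the same structures (the saddle point and the minima on both sides, from B3LYP-D3(BJ)/def2-SVP), the barrier in electronic energy above the reactant at its lowest located minimum in the gas phase reads 10.3 kcal/mol at B3LYP-D3(BJ)/def2-SVP, 10.3 kcal/mol at B3LYP-D3(BJ)/def2-TZVP, 9.4 kcal/mol at PBE0-D3(BJ)/def2-SVP, 9.1 kcal/mol at PBE0-D3(BJ)/def2-TZVP and 8.8 kcal/mol at ωB97M-V/def2-TZVP.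

B: Take the level of the geometries as the reference. What does the change of basis set alone do?

A: Here, going from B3LYP-D3(BJ)/def2-SVP to B3LYP-D3(BJ)/def2-TZVP//B3LYP-D3(BJ)/def2-SVP, in electronic energy in the gas phase, moves the barrier, counted from the reactant at its lowest located minimum, by 0.0 kcal/mol: the two values count as about the same.

B: And the change of functional alone?

A: With that change, going from B3LYP-D3(BJ)/def2-SVP to PBE0-D3(BJ)/def2-SVP//B3LYP-D3(BJ)/def2-SVP, in electronic energy in the gas phase, moves the barrier, counted from the reactant at its lowest located minimum, by 0.9 kcal/mol: the two values count as about the same.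

B: And both changes at once?

A: With both, going from B3LYP-D3(BJ)/def2-SVP to PBE0-D3(BJ)/def2-TZVP//B3LYP-D3(BJ)/def2-SVP, in electronic energy in the gas phase, lowers the barrier, counted from the reactant at its lowest located minimum, by 1.2 kcal/mol.

B: Where does the step lead?

A: It has a -4.3 kcal/mol reaction energy in electronic energy between the minima at the two ends of the path at B3LYP-D3(BJ)/def2-SVP in the gas phase. It also has a -10.4 kcal/mol reaction energy in electronic energy between the minima at the two ends of the path at ωB97M-V/def2-TZVP//B3LYP-D3(BJ)/def2-SVP in the gas phase.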